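The bonds to be made in `[N-:8]=[N+:5]=[O:2].COC[CH:4]=[CH2:1]>>COC[C@H:4]1[N:8]=[N:5][O:2][CH2:1]1` are O2-C1, between the oxygen end of nitrous oxide and the methylene end of allyl methyl ether, and N8-C4, between the nitrogen end of nitrous oxide and the inner alkene carbon of the ether. Nitrous oxide is a chain of three atoms, drawn with a negative formal charge on N8, a positive formal charge on the central N5, and O2 doubly bonded to N5. In allyl methyl ether, the double bond joins C1 and C4: C1 carries two hydrogens and no substituent, while C4 carries one hydrogen and the methoxymethyl group. As the two new bonds form, O2-N5 drops to a single bond, and C1-C4 drops to a single bond. New in the product is a neutral ring of five atoms, three from nitrous oxide and two from the alkene, in which C4 is a stereocentre bearing the methoxymethyl group. For this reaction's class there is a card (the numbers of one class's reactions, counted together), made from 33 reactions that we computed ourselves; as drawn, each is a 1,3-dipolar cycloaddition of nitrous oxide to an alkene; all of them pair nitrous oxide with N-allylmaleimide, or a monosubstituted or 1,1-disubstituted alkene; for each the path counted is the one that bonds the substituted carbon of the alkene to the nitrogen end of the dipole. The level is ωB97M-V/def2-TZVP//B3LYP-D3(BJ)/def2-SVP in the gas phase, the energies are electronic, and a barrier counts from the separated molecules. Half of the card's barriers lie under 28.8 kcal/mol, half over it; the middle eight tenths reach from 27.2 kcal/mol to 31.8 kcal/mol. With each member left out in turn, the median of the others misses its barrier by 1.6 kcal/mol on the mean and comes within two kcal/mol for 73% of them. This reaction's own estimate, made without it, is 28.8 kcal/mol. This reaction's barrier from the calculation itself is 28.8 kcal/mol. The range of eight in ten of the card's barriers has this one inside it. Estimate and calculation agree to the tenth, where the card's mean error is 1.6 kcal/mol. At the saddle point, the card has O2-C1 between 1.97 Å and 2.07 Å in eight of ten reactions and estimates 2.01 Å; calculated: 2.07 Å; the card has N8-C4 between 2.02 Å and 2.07 Å in eight of ten reactions and estimates 2.05 Å; calculated: 2.01 Å.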